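Question: in the step `CO[C:7]1=[CH:1][CH2:8][O:4][C:5](=O)[CH2:3]1>>CO[C:7]([CH:1]=[CH2:8])=[CH2:3].O=[C:5]=[O:4]`, which bonds are gone, which are new, and what does the calculation give for its two sides? The left side is one molecule, the six-membered ring `CO[C:7]1=[CH:1][CH2:8][O:4][C:5](=O)[CH2:3]1`, in which C5 is the carbonyl carbon of a ring ester with O4 as its ring oxygen, C3 is a methylene group on that carbonyl carbon, C8 is a methylene group on O4, and C7 carries a methoxy group. The right side is two molecules, the methoxy diene `[CH2:8]=[CH:1][C:7](=[CH2:3])OC` and carbon dioxide `O=[C:5]=[O:4]`. The step drawn here, read from left to right, is a retro-hetero-Diels-Alder loss of carbon dioxide from a 3,6-dihydro-2-pyranone to a diene. Two bonds break, C3-C5 and C8-O4. No pair of atoms is newly joined on the product side. In carbon dioxide, O4-C5 rises to a double bond. In the diene, C3-C7 and C1-C8 each rise to a double bond, and C7-C1 drops to a single bond. C3 and C8 are the two methylene ends of the diene, and the methoxy group stands on its inner carbon C7. The two reaction energies told here are taken between the separate, relaxed molecules of the two sides, as the product side's energy less the reactant side's; everything here is at B3LYP-D3(BJ)/def2-SVP in the gas phase, the geometries and harmonic frequencies too; the class is one in which one molecule becomes two. This step has an electronic reaction energy of 2.4 kcal/mol; with zero-point energy it stands at -1.4 kcal/mol: a correction of -3.8 kcal/mol. The correction is a change in zero-point energy, the energy that every vibration keeps even at absolute zero: where one molecule splits, some of its vibrations turn into translation and rotation of the two parts, which takes from the product side's zero-point energy. Over 8,144 computed steps of every class in which one molecule becomes two (up to 24 non-hydrogen atoms), the corrections have their median at -3.8 kcal/mol; -5.0 kcal/mol to -2.4 kcal/mol holds four in five; for a step whose class is not counted, that gives: electronic reaction energy less 3.8 kcal/mol, margin 1.4 kcal/mol. In this one class 492 steps are counted: median correction -3.6 kcal/mol, four fifths of them between -3.9 kcal/mol and -3.3 kcal/mol; this step's own correction lies inside that range. The reaction energy with zero-point energy of a further step of this class is estimated by its electronic reaction energy less 3.6 kcal/mol, the margin being 0.3 kcal/mol, as far as that range reaches from the median; both margins are on the correction between the two kinds of energy, neither on the level's own error. On this step the rule by the count of molecules gives -1.4 kcal/mol, which is the computed value to the tenth. By the class's rule the estimate is 2.4 kcal/mol less 3.6 kcal/mol, or -1.2 kcal/mol: a gap of 0.2 kcal/mol to the computed -1.4 kcal/mol, inside that rule's margin of 0.3 kcal/mol; of the two the rule by the count of molecules lands nearer.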